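`Cl[C:6]#[N+:2][N-:7]c1ccccc1.CO[C:8]#[CH:5]>>CO[c:8]1[c:6](Cl)[n:2][n:7](-c2ccccc2)[cH:5]1`

`Cl[C:6]#[N+:2][N-:7]c1ccccc1.OC[C:8]#[CH:5]>>OC[c:8]1[c:6](Cl)[n:2][n:7](-c2ccccc2)[cH:5]1`

The pair shown is made of two reactions of a single class: from left to right as drawn, a 1,3-dipolar cycloaddition of a nitrile imine to an alkyne each time.

One group separates the methoxy member from the hydroxymethyl member: the alkyne of the methoxy member carries a methoxy group on C8, and the alkyne of the hydroxymethyl member carries a hydroxymethyl group there. On the left-hand side of each reaction stand two molecules: the nitrile imine `Cl[C:6]#[N+:2][N-:7]c1ccccc1`, common to both members, and the terminal alkyne, `[CH:5]#[C:8]OC` in the methoxy member and `[CH:5]#[C:8]CO` in the hydroxymethyl member. The nitrile imine has chlorine on C6 and a phenyl group on N7, with a formal positive charge on N2 and a formal negative charge on N7. On the right-hand side stands one molecule, `CO[c:8]1[cH:5][n:7](-c2ccccc2)[n:2][c:6]1Cl` in the methoxy member and `OC[c:8]1[cH:5][n:7](-c2ccccc2)[n:2][c:6]1Cl` in the hydroxymethyl member, with a ring of five atoms: C5, C8, C6, N2 and N7. Two bonds form, C6-C8 and N7-C5. The triple bonds C6-N2 and C8-C5 are gone, their atom pairs remain joined within the ring, and the formal charges are gone as well. In both members the changed group stands directly on C8, an atom whose bonds change: an alkyne carbon on the left-hand side, the ring carbon between C6 and C5 on the right-hand side. In the methoxy member its oxygen is the atom bound to C8; in the hydroxymethyl member its methylene carbon is, with the hydroxyl oxygen one bond beyond it.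

Reactants and products keep the structures optimised at B3LYP-D3(BJ)/def2-SVP, where their harmonic frequencies are computed as well; lower means more negative or less positive, and a lower member is named only where the two differ by more than 1.0 kcal/mol; what is compared throughout is the reaction energy at B3LYP-D3(BJ)/def2-SVP in the gas phase; right-hand side less left-hand side, taken between the separate, relaxed molecules of the two sides: that is either member's reaction energy; the zero-point-corrected energy of a molecule is its electronic energy together with what its harmonic vibrations hold at absolute zero. In electronic energy the methoxy member shows a reaction energy of -116.4 kcal/mol, the hydroxymethyl member one of -115.1 kcal/mol, so that the methoxy member lies 1.3 kcal/mol lower. Taken in the zero-point-corrected energy, the reaction energy is -110.9 kcal/mol in the methoxy member's case and -109.5 kcal/mol in the hydroxymethyl member's; the methoxy member's reaction energy is the lower of the two, by 1.4 kcal/mol. Run the hydroxymethyl member's reaction forwards and the methoxy member's backwards, on paper: the energy of that exchange is the hydroxymethyl member's reaction energy less the methoxy member's. The methoxy member's reaction energy shifts by +5.5 kcal/mol between electronic energy and the zero-point-corrected energy; the hydroxymethyl member's shifts by +5.6 kcal/mol; that takes the difference from +1.3 kcal/mol to +1.4 kcal/mol: a change of 0.1 kcal/mol. For 114 pairs from 136 reactions of the class, a pair's difference changes by a median of 0.2 kcal/mol, against 5.7 kcal/mol for a reaction energy alone, both as sizes; in eight pairs out of ten the change is 0.3 kcal/mol or less; ranking is possible in electronic energy for 87 pairs: in the zero-point-corrected energy the ranking comes out the same in 86, opposite in none, too close to call in 1; this pair was itself counted. On a further pair from this class, take the difference in the zero-point-corrected energy to be its value in electronic energy: within 0.3 kcal/mol of that value eight times out of ten; in 86 of the 87 ranked pairs the lower member stays the same; for a single reaction energy the median shift is 5.7 kcal/mol, two times the difference's 0.2 kcal/mol or more; whether the harmonic treatment is right in itself, these counts do not say. Held against that rule, this pair's difference changes by 0.1 kcal/mol, within the rule's 0.3 kcal/mol; the methoxy member stays the lower member, in electronic energy and in the zero-point-corrected energy.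

How often such an estimate holds was counted on some computed cases of the class; for further cases it may hold less often.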